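`C[C:1](=[O:5])[C@H:3](C1CC1)[Si:2](C)(C)C`

Start with what you can read off the drawing: C3 carries a trimethylsilyl group, a cyclopropyl group and one hydrogen, and its neighbour C1 carries a methyl group and a double bond to O5, as you see in `C[C:1](=[O:5])[C@H:3](C1CC1)[Si:2](C)(C)C>>C/[C:1]([O:5][Si:2](C)(C)C)=[CH:3]\C1CC1`. As drawn, from left to right, this step is a 1,3-shift of a silyl group from carbon to oxygen.

What is the reactant, then? It is a ketone, with C1 as the carbonyl carbon and O5 as the carbonyl oxygen. On one side of C1 you find the methyl group, and on the other you find C3, which is drawn as a stereocentre. Now look at the silicon atom, Si2. In the reactant it has four carbon neighbours: three methyl groups and C3. And the oxygen? O5 has one neighbour, C1. The cyclopropyl group is a ring of three carbons.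

Which bonds change? Begin at silicon: Si2-C3 breaks and Si2-O5 forms. Now turn to the carbon chain and its oxygen: C3-C1 rises to a double bond, and C1-O5 drops to a single bond. You can count four changing bonds, and they involve four atoms: Si2, C3, C1 and O5. The methyl groups and the cyclopropyl ring keep all their bonds as drawn.

What is new in the product? You now have a silyl enol ether, with a carbon-carbon double bond between C1 and C3 and a silicon-oxygen bond at O5. C1 bears the methyl group and O5, C3 bears its hydrogen and the cyclopropyl group, and Si2 bears O5 and its three methyl groups.

Both barriers are electronic energies in the gas phase, counted from the reactant at its lowest located minimum, on geometries from B3LYP-D3(BJ)/def2-SVP. At B3LYP/def2-SVP this step's barrier is 29.9 kcal/mol, at B3LYP-D3(BJ)/def2-SVP 31.8 kcal/mol: a move by +1.9 kcal/mol. Of its class 118 steps are computed alike: for them that move has a median of +1.0 kcal/mol, and eight of ten lie between -0.1 kcal/mol and +1.7 kcal/mol: this step lies over the upper end of that span. For a next step of this class computed alike: add the class's median to the barrier at B3LYP/def2-SVP and allow for 1.1 kcal/mol: in eight of ten or more of these steps the sum lay that near the barrier at B3LYP-D3(BJ)/def2-SVP. For this step the sum is 30.9 kcal/mol and the barrier at B3LYP-D3(BJ)/def2-SVP 31.8 kcal/mol: 0.9 kcal/mol apart, within the allowance; that allowance is the span's longer side: a step can lie beyond the nearer end of the span and within the allowance; without the median added the miss is 1.9 kcal/mol; this step is itself among the 118 steps counted.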